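Reading the drawing for what sits on and next to the reacting atoms: `O=C/[C:2]([CH:5]=[CH2:4])=[CH:8]/[CH:7]=[C:3]=O>>O=C[C:2]1=[CH:5][CH2:4][C:3](=O)[CH:7]=[CH:8]1`. The step drawn here, read from left to right, is a six-electron ring closure of a dienylketene to a cyclohexa-2,4-dienone. One end of the open chain is a ketene: C3 is its central carbon, double-bonded to oxygen and to C7. The other end is a vinyl group, with C4 as its methylene end, attached through C5 to C2. C2 carries a formyl group and is double-bonded to C8, and C8 is single-bonded to C7. The product is a six-membered ring of C2, C5, C4, C3, C7 and C8, with a ketone at C3. C3-C4 forms as the one new bond. C7-C8 rises to a double bond. C2-C5 rises to a double bond. C3-C7 drops to a single bond. C8-C2 drops to a single bond. C5-C4 drops to a single bond. Barriers are heights above the minimum at the reactant end of the path; every structure stays as optimised in the gas phase; a solvent model changes the energy alone; all barriers rest on electronic energies from B3LYP-D3(BJ)/def2-SVP. The barrier of this step is 5.6 kcal/mol in the gas phase, 5.4 kcal/mol in a conductor-like polarizable continuum model of acetonitrile: a change of -0.2 kcal/mol. Among the steps counted for the class, 67 in all, the median shift of the barrier is -0.4 kcal/mol; eight of ten lie between -0.5 kcal/mol and -0.1 kcal/mol; this step is one of the counted; it lies within that span. If a further step of this class is in question, take 0.4 kcal/mol off its barrier in the gas phase to estimate the one in the conductor-like model of acetonitrile, in most cases within 0.3 kcal/mol, the span's greatest distance from the median; what the margin covers is the shift's spread among the counted steps, not a model's error; at 0.3 kcal/mol the margin is over half of the median's 0.4 kcal/mol: the rule says which way the barrier shifts rather than how far. For the step at hand, 5.6 kcal/mol less 0.4 kcal/mol gives 5.2 kcal/mol; the barrier computed in the conductor-like model of acetonitrile is 5.4 kcal/mol; the two lie 0.2 kcal/mol apart, inside the margin; with nothing taken off the gap would be the same, 0.2 kcal/mol.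

How often such an estimate holds was counted on some computed cases of the class; for further cases it may hold less often.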